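The question: how high is the barrier of the step `COC(=O)[N:4]=[N+:8]=[N-:1].COC(=O)O[CH:3]=[C:6](C)C>>COC(=O)O[C@@H:3]1[N:4](C(=O)OC)[N:8]=[N:1][C:6]1(C)C`, and what does that one word stand for?

In the azide `COC(=O)[N:4]=[N+:8]=[N-:1]`, an ester group sits on N4, and N8 links N4 to the terminal N1. In the alkene `COC(=O)O[CH:3]=[C:6](C)C`, C3 carries a carbonate oxygen and one hydrogen, while C6 carries two methyl groups. The new bonds are N4-C3 and N1-C6. C3-C6 drops to a single bond, and so does N4-N8. A five-membered ring closes through C3, N4, N8, N1 and C6.

The step drawn here, read from left to right, is a 1,3-dipolar cycloaddition of an azide to an alkene.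

The forecaster reasoned that the ester group on N4 would make the azide a more reactive dipole. The forecaster reasoned that the carbonate oxygen on C3 would make the alkene electron-rich. The two methyl groups on C6 should hinder the approach of N1 and push the barrier up. The forecaster concluded that the activation would outweigh the hindrance only in part. The forecaster expected a downhill reaction because two pi bonds would be exchanged for two new single bonds. It thought the methyl groups would add too little compression in the product to offset that.

Energies are given in electronic energy at ωB97M-V/def2-TZVP//B3LYP-D3(BJ)/def2-SVP in the gas phase and a barrier is counted from the separated molecules, unless something else is named.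

The calculation arrives at a barrier of 21.4 kcal/mol at ωB97M-V/def2-TZVP//B3LYP-D3(BJ)/def2-SVP in the gas phase, in electronic energy, above the separated molecules. On the height of this climb, the blind forecast of 18.0 kcal/mol for the barrier in electronic energy above the separated molecules at ωB97M-V/def2-TZVP//B3LYP-D3(BJ)/def2-SVP in the gas phase proved 3.4 kcal/mol too low.

Adding zero-point energy gives a barrier of 22.2 kcal/mol at ωB97M-V/def2-TZVP//B3LYP-D3(BJ)/def2-SVP in the gas phase, in electronic energy with zero-point energy, above the separated molecules. Measured against the bare electronic energy, at B3LYP-D3(BJ)/def2-SVP in the gas phase, electronic energy with zero-point energy in place of electronic energy moves the barrier, counted from the separated molecules, by 0.8 kcal/mol: the two values count as about the same. The next kind of energy is enthalpy, with a barrier of 21.7 kcal/mol at ωB97M-V/def2-TZVP//B3LYP-D3(BJ)/def2-SVP in the gas phase, in enthalpy, above the separated molecules. For this kind, at B3LYP-D3(BJ)/def2-SVP in the gas phase, enthalpy in place of electronic energy moves the barrier, counted from the separated molecules, by 0.3 kcal/mol: the two values count as about the same.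

The free energy of activation is the free energy of the saddle point minus that of the reactants, at a chosen temperature and standard state.

The harmonic treatment yields a barrier of 35.3 kcal/mol at ωB97M-V/def2-TZVP//B3LYP-D3(BJ)/def2-SVP in the gas phase, in free energy (harmonic, 1 atm), above the separated molecules. Put as a shift, at B3LYP-D3(BJ)/def2-SVP in the gas phase, free energy (harmonic, 1 atm) in place of electronic energy raises the barrier, counted from the separated molecules, by 13.9 kcal/mol. Treating the low modes separately yields a barrier of 36.3 kcal/mol at ωB97M-V/def2-TZVP//B3LYP-D3(BJ)/def2-SVP in the gas phase, in free energy (low modes after Grimme, 1 atm), above the separated molecules. The standard state is the last choice. With harmonic modes it leads to a barrier of 33.4 kcal/mol at ωB97M-V/def2-TZVP//B3LYP-D3(BJ)/def2-SVP in the gas phase, in free energy (harmonic, 1 M), above the separated molecules. With the low modes treated separately, the calculation reaches a barrier of 34.4 kcal/mol at ωB97M-V/def2-TZVP//B3LYP-D3(BJ)/def2-SVP in the gas phase, in free energy (low modes after Grimme, 1 M), above the separated molecules.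

The step ends with a -35.5 kcal/mol reaction energy at ωB97M-V/def2-TZVP//B3LYP-D3(BJ)/def2-SVP in the gas phase, in electronic energy, between the separate, relaxed molecules of the two sides. The blind forecast of -28.0 kcal/mol for the reaction energy in electronic energy between the separate, relaxed molecules of the two sides at ωB97M-V/def2-TZVP//B3LYP-D3(BJ)/def2-SVP in the gas phase proved 7.5 kcal/mol too high. The path has a -26.7 kcal/mol reaction energy at ωB97M-V/def2-TZVP//B3LYP-D3(BJ)/def2-SVP in the gas phase, in electronic energy, between the minima at the two ends of the path. The geometry method gives a -20.4 kcal/mol reaction energy at B3LYP-D3(BJ)/def2-SVP in the gas phase, in electronic energy, between the minima at the two ends of the path.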